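A discussion of this case has to begin with what the forecaster could see and what it could not. It could see the structures, the bonds that change, the level, the medium and what was asked; it could see no number of the calculation. The step as drawn is `c1ccc(-[n:2]2[n:1][n:3][c:5](C3CC3)[n:6]2)cc1>>c1ccc([N-:2][N+:6]#[C:5]C2CC2)cc1.[N:1]#[N:3]`. The step drawn here, read from left to right, is a loss of dinitrogen from a 2,5-disubstituted tetrazole to a nitrile imine. The reactant is a five-membered ring of four nitrogen atoms and one carbon atom. A phenyl group stands on N2 and a cyclopropyl group stands on C5. N6 is joined to both N2 and C5, and N1 and N3 are joined to each other. The two bonds that break are C5-N3 and N2-N1. Read from the drawing, C5-N3 joins the carbon to one end of the departing pair, and N2-N1 joins the phenyl-bearing nitrogen to the other. N1 and N3 leave as dinitrogen, while N2, N6 and C5 remain in the open chain between the two groups.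

The forecaster reasoned that the stability of the departing dinitrogen and the entropy gain of fragmentation would supply the driving force, and that the loss of the ring's stabilisation would be the price. It judged that the phenyl group on N2 and the cyclopropyl group on C5 would each help somewhat, and that neither would be strong enough to make the barrier low. Since the dipolar product should lie uphill of the ring in enthalpy, the transition state should lie toward the products and be late. The forecaster argued that both breaking bonds should be stretched considerably beyond their ring values. N2-N1 should stretch less than C5-N3, because the departing dinitrogen would still be partly bound to the phenyl-bearing nitrogen.

The calculation now takes over, beginning with the energies. Barriers are counted from the minimum at the reactant end of the path; unless something else is named they are given in free energy (harmonic, 1 atm), in the gas phase, at PBE0-D3(BJ)/def2-TZVP//B3LYP-D3(BJ)/def2-SVP. The step as a whole comes with a reaction energy in free energy (harmonic, 1 atm) between the minima at the two ends of the path at PBE0-D3(BJ)/def2-TZVP//B3LYP-D3(BJ)/def2-SVP in the gas phase that comes to 15.1 kcal/mol. How high is the climb to the saddle point that joins the two ends? The climb is a 41.3 kcal/mol barrier in free energy (harmonic, 1 atm) above the minimum at the reactant end of the path at PBE0-D3(BJ)/def2-TZVP//B3LYP-D3(BJ)/def2-SVP in the gas phase. The blind forecast of 37.0 kcal/mol for the barrier in free energy (harmonic, 1 atm) above the minimum at the reactant end of the path at PBE0-D3(BJ)/def2-TZVP//B3LYP-D3(BJ)/def2-SVP in the gas phase came out 4.3 kcal/mol too low.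

The saddle point has a single imaginary frequency of 438i cm-1. The motion along that mode is divided between the two breaking bonds. C5-N3 makes up 85% of the stretching of the two breaking bonds in the imaginary mode, and N2-N1 makes up 15% of the stretching of the two breaking bonds in the imaginary mode.

How far have the ring bonds stretched at this point? The reactant has C5-N3 at 1.36 Å at the reactant end of the path and N2-N1 at 1.33 Å. The optimised structure of the saddle point has C5-N3 at 1.79 Å at the transition state. The forecast of 2.10 Å for C5-N3 came out 0.31 Å too long. The second breaking bond stands in the same structure with N2-N1 at 2.15 Å. The forecast of 1.95 Å for N2-N1 came out 0.20 Å too short.

Bond orders and charges give another view of the same point. The bond orders are of Wiberg's kind, in the IAO basis and the charges are IAO charges, at B3LYP-D3(BJ)/def2-SVP. Along the path the bonds change in one stage, with a synchronicity of 0.89 at the transition state. The bond order of C5-N3 at the transition state, 0.53, is larger than that of N2-N1, 0.33. The bonds that stay in the two fragments carry a bond order of 1.91 for C5-N6 at the transition state and a bond order of 2.49 for N1-N3. The charges are best read atom by atom between the two points of the path. The reactant has a charge of 0.15 e on N2 at the reactant end of the path, and the saddle point has a charge of -0.17 e on N2 at the transition state. The same comparison for a nitrogen of the departing pair sets a charge of -0.10 e on N1 at the reactant end of the path beside a charge of -0.04 e on N1 at the transition state.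

What remains is the distance travelled along the path by the breaking bonds. C5-N3 has made 59% of its change in bond order, and N2-N1 has made 74% of its change in bond order. On average the two breaking bonds stand at 67% of their change in bond order. The blind forecast that the transition state would be late holds: this is a late transition state. For steps of this kind the more reliable ωB97M-V/def2-TZVP puts the reaction energy about 5 kcal/mol lower than PBE0-D3(BJ)/def2-TZVP does, which would make it about +10 kcal/mol in free energy for this step.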